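`[RhH2+:1]<-1<-2(<-[CH:6](=[CH2:3]2)CCSc2ncnc3n(Cc4ccc(Cl)cc4)ncc23)(<-[P:5](C)(C)CCC[P:4]1(C)C)<-[OH]C`

Let us begin with what stays the same on both sides of the step: a pyrazole ring fused to a pyrimidine ring, a chlorobenzyl group on a pyrazole nitrogen, and a sulfur on the pyrimidine ring, from which a carbon chain leads to C6. Methanol also stays on Rh1 through its oxygen, and another hydride stays on the metal throughout. Here is the step: `[RhH2+:1]<-1<-2(<-[CH:6](=[CH2:3]2)CCSc2ncnc3n(Cc4ccc(Cl)cc4)ncc23)(<-[P:5](C)(C)CCC[P:4]1(C)C)<-[OH]C>>[RhH+:1]<-1(<-[OH]C)(<-[P:4](C)(CCC[P:5]1(C)C)C)[C@H:6](CCSc1c2c(n(nc2)Cc2ccc(Cl)cc2)ncn1)[CH3:3]`.

The step is a hydride shift from a cationic rhodium dihydride to the end carbon of a bound alkene. A word on where our figures come from. A neural network potential named OrbMol v2 produced both geometries and energies. Now we read the drawing from the metal outward. The ligands of Rh1 at the start include bis(dimethylphosphino)propane and methanol. P4 and P5 close the chelate ring on Rh1, and the metal also holds H1 and the alkene through C6 and C3. The whole is a cation with one charge, computed without a counterion.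

In the end form, the former H1 sits on C3, which is now a methyl group, and C6 is an alkyl carbon on Rh1. C3-H1 forms while Rh1-H1 and Rh1-C3 turn into an agostic contact. Some questions stay open on the board. Does H1 leave the metal altogether? It is not drawn, but at the end H1 and C3 are still held by Rh1, an agostic contact. Must the alkene turn before H1 can reach C3? The alkene starts lined up with the bond from Rh1 to H1, so no turn is in the barrier.

Where does H1 sit along the way? At the transition state Rh1-H1 comes to 1.62 Å; it is 1.57 Å before the step and 1.85 Å after the step. After the step C3-H1 is 1.19 Å. No length is given for C3-H1 in the transition structure, where the method is less certain. What happens to the carbons as H1 travels? C6-C3 runs from 1.37 Å through 1.42 Å at the transition state to 1.49 Å. Rh1-C3 moves from 2.28 Å through 2.24 Å at the transition state to 2.32 Å. Rh1-C6 moves from 2.16 Å at the saddle point to 2.07 Å after the step. Does the chelate feel the shift? At the transition state Rh1-P5 is 2.31 Å; it is 2.37 Å before the step and 2.22 Å after the step. Rh1-P4 runs from 2.26 Å through 2.31 Å at the saddle to 2.36 Å.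

Now we turn to the energies. OrbMol v2 approximates ωB97M-V/def2-TZVPD; a small network taught at that level on like steps corrected the electronic energies. How much does it cost to carry H1 across? Values are gas-phase electronic energy, counted from the starting form. The shift costs a barrier that comes to 4.2 kcal/mol. The path began from a single initial conformer. Does either side of the step sit lower? The end minus the start is -0.6 kcal/mol, too little to call one the lower. We keep the limits of these figures on the board. One arrangement of the ligands was computed. The electronic energies contain no zero-point energy, and a hydrogen moves in this step.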